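Student: How high is the barrier for this step, and which of the quoted numbers counts as "the barrier"?

Tutor: Start with the drawn reactant, `O=C([C@H:5]1[CH:7]=[CH:3][CH2:4]O1)C(F)(F)F`. Its ring has five members: C5, the ring oxygen, C4, C3 and C7. C5 carries H5 and the trifluoroacetyl group, and it is bonded to the ring oxygen and to C7. C4 carries H4 and is bonded to the ring oxygen and to C3. C3 and C7 share the ring's double bond.

As drawn, from left to right, this step is a loss of dihydrogen from a five-membered ring (a 1,4-elimination across the ring).

H5-C5 breaks, C4-H4 breaks, and H5-H4 forms. C5-C7 and C3-C4 gain double-bond character, and C7-C3 drops to a single bond.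

The forecaster pictured one transition state for all of this. The forecaster reasoned that H5 and H4 would have to come close enough to bond while both of their carbon bonds were largely broken. It expected the trifluoroacetyl group on C5 to help slightly. The forecaster argued that the new ring would offer limited stabilization and that the driving force would be weak. For the overall energy, the forecaster judged that the bonds lost and gained would roughly balance. It reasoned that forming hydrogen gas would be somewhat uphill and that the conjugating trifluoroacetyl group would recover a bit of that.

Let us fix the convention first: energies are given in electronic energy at ωB97M-V/def2-TZVP//B3LYP-D3(BJ)/def2-SVP in the gas phase, unless something else is named, and a barrier is counted from the reactant at its lowest located minimum. The saddle point has a barrier of 54.0 kcal/mol in electronic energy above the reactant at its lowest located minimum at ωB97M-V/def2-TZVP//B3LYP-D3(BJ)/def2-SVP in the gas phase. The blind forecast of 50.0 kcal/mol for the barrier in electronic energy above the reactant at its lowest located minimum at ωB97M-V/def2-TZVP//B3LYP-D3(BJ)/def2-SVP in the gas phase came out 4.0 kcal/mol too low.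

That is the bare electronic figure, and the other kinds of energy build on it. Zero-point energy is the vibrational energy that a molecule keeps even in its lowest vibrational state. With this term included, the calculation has a barrier of 49.3 kcal/mol in electronic energy with zero-point energy above the reactant at its lowest located minimum at ωB97M-V/def2-TZVP//B3LYP-D3(BJ)/def2-SVP in the gas phase. The thermal step to enthalpy brings a barrier of 49.0 kcal/mol in enthalpy above the reactant at its lowest located minimum at ωB97M-V/def2-TZVP//B3LYP-D3(BJ)/def2-SVP in the gas phase. Free energy then comes in as a barrier of 49.6 kcal/mol in free energy (harmonic, 1 atm) above the reactant at its lowest located minimum at ωB97M-V/def2-TZVP//B3LYP-D3(BJ)/def2-SVP in the gas phase. For the treatment of the low modes, the value is a barrier of 49.6 kcal/mol in free energy (low modes after Grimme, 1 atm) above the reactant at its lowest located minimum at ωB97M-V/def2-TZVP//B3LYP-D3(BJ)/def2-SVP in the gas phase. The standard state is the remaining variation, with a barrier of 49.6 kcal/mol in free energy (harmonic, 1 M) above the reactant at its lowest located minimum at ωB97M-V/def2-TZVP//B3LYP-D3(BJ)/def2-SVP in the gas phase and a barrier of 49.6 kcal/mol in free energy (low modes after Grimme, 1 M) above the reactant at its lowest located minimum at ωB97M-V/def2-TZVP//B3LYP-D3(BJ)/def2-SVP in the gas phase.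

Where does the count start? The minimum at the end of the path is a starting point of its own, and from it the calculation reports a barrier of 54.0 kcal/mol in electronic energy above the minimum at the reactant end of the path at ωB97M-V/def2-TZVP//B3LYP-D3(BJ)/def2-SVP in the gas phase.

The overall step remains, from `O=C([C@H]1C=CCO1)C(F)(F)F` to `O=C(c1ccco1)C(F)(F)F` and `[H][H]`. Between these two sides lies an 11.7 kcal/mol reaction energy in electronic energy between the separate, relaxed molecules of the two sides at ωB97M-V/def2-TZVP//B3LYP-D3(BJ)/def2-SVP in the gas phase. The blind forecast of 11.0 kcal/mol for the reaction energy in electronic energy between the separate, relaxed molecules of the two sides at ωB97M-V/def2-TZVP//B3LYP-D3(BJ)/def2-SVP in the gas phase came out 0.7 kcal/mol too low, which counts as a hit.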